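Which bonds change in the step `Oc1ccc([C:1]#[C:7][CH2:2][O:8][CH:4]=[CH2:9])cc1>>Oc1ccc([C:1]([CH2:9][CH:4]=[O:8])=[C:7]=[CH2:2])cc1`, and what barrier does the calculation give for it?

The ring of six atoms in which the bonds change exists at the saddle point and consists of the reacting atoms C1, C7, C2, O8, C4 and C9, in that order around the ring. The reactant itself is an open chain of these same atoms. C1 bears the hydroxyphenyl group and is joined by a triple bond to C7. C7 is bonded to the methylene carbon C2, C2 to the ether oxygen O8, and O8 to C4, which carries a double bond to the terminal methylene carbon C9. The chain ends are C1 and C9, and no bond links them in the reactant.

Now the changes, read around the chain. C9-C1 forms, and this is the one new bond of the step. O8-C2 breaks, and this is the one bond lost. The other four bonds change in order alone. C4-O8 rises to a double bond, which turns C4 into the carbon of an aldehyde group. C9-C4 drops to a single bond, so C9 becomes a methylene carbon standing between C1 and C4. C7-C1 drops to a double bond, and C2-C7 rises to a double bond. C7 therefore ends as the central carbon of an allene, with C1 and C2 on either side of it. C2, the methylene carbon that held O8, becomes the terminal methylene carbon of that allene. The hydroxyphenyl group stays on C1, and none of its bonds changes.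

Each number in a solvent rests on single points at the gas-phase geometries, in electronic energy at B3LYP-D3(BJ)/def2-SVP, and is set against the gas phase; the barrier is counted from the minimum at the reactant end of the path; up to 0.5 kcal/mol counts as about the same. The calculation gives this rearrangement a barrier of 28.1 kcal/mol in the gas phase. For acetonitrile, the conductor-like model leaves the barrier unchanged to the tenth of a kcal/mol; SMD raises it by 0.5 kcal/mol: both count as about the same as in the gas phase. For toluene, the conductor-like model leaves the barrier unchanged to the tenth of a kcal/mol; SMD raises it by 0.2 kcal/mol: both count as about the same as in the gas phase. Between the two solvents in the conductor-like model the barrier differs by 0.0 kcal/mol, which counts as about the same. By charge is meant the IAO charge. The labelled atoms are the alkyne carbons C1 and C7, the methylene carbon C2, the ether oxygen O8 and the vinyl carbons C4 and C9; at them C9-C1 forms, O8-C2 breaks, C4-O8 and C2-C7 rise to double bonds, C9-C4 drops to a single bond and C7-C1 drops to a double bond. Signs aside, the labelled atoms bear 0.15 e more charge at the transition state than at the reactant end of the path. Take 100 steps computed alike whose labelled atoms bear over 0.10 e more charge, signs aside, at the transition state: acetonitrile in the conductor-like model lowers the barrier in 64 of them, leaves it about the same in 20 and raises it in 16; this step is among the 20 with about the same barrier; in SMD acetonitrile leaves this step's barrier about the same.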